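The forecaster could see the drawing of the step, the bonds that change, the level and the medium. No number of the calculation was open to it: no energy, no length and no bond order. The step as drawn runs `C[C@:9]1([CH:7]=O)[CH:3]=[CH:8][CH:6]=[C:5]1c1ccc([N+](=O)[O-])cc1>>C[C:9]1=[CH:3][CH:8]=[CH:6][C@@:5]1(c1ccc([N+](=O)[O-])cc1)[CH:7]=O`.

The step drawn here, read from left to right, is a [1,5]-sigmatropic shift of an acyl group around a cyclopentadiene ring.

What can be read off the structures? The reactant has a ring of five carbon atoms. One ring carbon, C9, is saturated and carries both the methyl group and the formyl group, whose carbon is C7. The other four ring carbons form the diene, running from C3 through C8 and C6 to C5, and C5 bears the nitrophenyl group. C7-C9 breaks and C7-C5 forms, so the formyl group moves from C9 to C5. Within the ring, C9-C3 and C6-C8 rise to double bonds, while C5-C6 and C8-C3 drop to single bonds. In the product C5 is the saturated ring carbon, holding the nitrophenyl group and the formyl group, and the methyl group stays on C9, now part of the new diene.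

How easy should the shift be? The forecaster reasoned that formyl would be a good migrating group. It argued that the carbonyl carbon could take up electron density from the diene, which should ease the transition state relative to a plain alkyl shift. The nitrophenyl group should make the ring a little less willing to release electron density, and the forecaster expected that to add only modestly to the barrier. The forecaster inferred a figure for the barrier from these two effects.

What should the transition state look like? The forecaster expected the product to lie above the reactant because the aryl group would leave conjugation with the diene. That asymmetry should make the forming C7-C5 bond a little shorter than the breaking C7-C9 bond. The forecaster pictured a nearly symmetric bridging arrangement with the formyl carbon roughly equidistant from C9 and C5, and it judged the transition state to be central.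

How high is the barrier in the calculation? Energies are given in free energy (harmonic, 1 atm) at ωB97M-V/def2-TZVP//B3LYP-D3(BJ)/def2-SVP in the gas phase, unless something else is named, and a barrier is counted from the reactant at its lowest located minimum. For this shift the calculation gives a barrier in free energy (harmonic, 1 atm) above the reactant at its lowest located minimum at ωB97M-V/def2-TZVP//B3LYP-D3(BJ)/def2-SVP in the gas phase that comes to 16.1 kcal/mol. The blind forecast of 22.0 kcal/mol for the barrier in free energy (harmonic, 1 atm) above the reactant at its lowest located minimum at ωB97M-V/def2-TZVP//B3LYP-D3(BJ)/def2-SVP in the gas phase lies 5.9 kcal/mol over the calculated value.

What marks the optimised structure as a saddle point? It carries a single imaginary frequency of 420i cm-1. Of the stretching of the two forming and breaking bonds in the imaginary mode, C7-C5 makes up 50%, and of the stretching of the two forming and breaking bonds in the imaginary mode, C7-C9 makes up 50%.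

Where does the formyl carbon stand at that point? The path ends with C7-C5 at 1.55 Å at the product end of the path, and the optimised saddle point has C7-C5 at 1.89 Å at the transition state. The forecast of 2.12 Å for C7-C5 is 0.23 Å longer than the calculated value. On the other side of the formyl carbon, the path opens with C7-C9 at 1.55 Å at the reactant end of the path, and the saddle point has C7-C9 at 1.92 Å at the transition state. The forecast of 2.20 Å for C7-C9 is 0.28 Å longer than the calculated value. Side by side, C7-C5 at the transition state, 1.89 Å, and C7-C9, 1.92 Å, are about the same.

How far has each bond moved between reactant and product? By bond order is meant the Wiberg bond order in the IAO basis, by charge the IAO charge, at B3LYP-D3(BJ)/def2-SVP. The bonds at the migrating carbon show a bond order of 0.43 for C7-C5 at the transition state and a bond order of 0.40 for C7-C9. C7-C5 has covered 45% of the way to its product bond order, and C7-C9 has covered 59% of the way to its product bond order. The two forming and breaking bonds have made 52% of their change in bond order on average, and the calculation assigns a synchronicity of 0.87 at the transition state. Around the ring the same structure has a bond order of 1.31 for C9-C3 at the transition state and a bond order of 1.46 for C6-C8. Beside them stand a bond order of 1.26 for C5-C6 and a bond order of 1.41 for C8-C3.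

Along the path the bonds change in one stage. As for the position of the saddle point on the path, the blind forecast that the transition state would be central holds: this is a central transition state.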